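Which bonds change in this step, between which atoms, and what barrier does the calculation give for it? As drawn, two methyl groups and a methylene carbon sit on boron, and a carbonyl carbon bearing an aryl ring stands next to that methylene carbon: `C[B:4](C)[CH2:8][C:7](c1cc(F)cc(F)c1)=[O:9]>>C[B:4](C)[O:9][C:7](c1cc(F)cc(F)c1)=[CH2:8]`. The step drawn here, read from left to right, is a 1,3-shift of boron from carbon to oxygen in an alpha-boryl ketone.

The reactant is a ketone with boron on the carbon beside the carbonyl group. Its boron, B4, carries three carbons: the two methyl carbons and C8. C8 has two hydrogens and joins B4 to the carbonyl carbon C7. C7 carries the doubly bonded oxygen O9 and a six-membered aromatic carbon ring with two fluorine atoms, both meta to the ring carbon bound to C7. O9 is bonded to C7 alone, and the chain from B4 runs through C8 and C7 to O9. Both sides of the step hold the same atoms, and neither side carries a formal charge.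

B4-O9 forms. B4-C8 breaks. C8-C7 rises to a double bond. C7-O9 drops to a single bond. The two methyl groups on B4 and the fluorinated ring stay as drawn on both sides. New in the product are the boron-oxygen bond and the carbon-carbon double bond: B4 bears O9 and the two methyl groups, O9 links B4 to C7, and C8 is a methylene end.

Geometries from B3LYP-D3(BJ)/def2-SVP; on them electronic energies in the gas phase, barriers from the reactant at its lowest located minimum. This step's barrier reads 8.8 kcal/mol at M06-2X/def2-TZVP and 9.3 kcal/mol at ωB97M-V/def2-TZVP, a move by +0.5 kcal/mol. Eight of ten of the 50 steps of its class computed alike show a move between +0.1 kcal/mol and +1.0 kcal/mol, with a median of +0.5 kcal/mol: this step lies inside that span. The class's median move, +0.5 kcal/mol, is small: what counts on a next step of this class computed alike is the allowance: the barrier at M06-2X/def2-TZVP with the median added came within 0.5 kcal/mol of the barrier at ωB97M-V/def2-TZVP in eight of ten or more of these steps. For this step the sum is 9.3 kcal/mol and the barrier at ωB97M-V/def2-TZVP 9.3 kcal/mol: 0.0 kcal/mol apart, within the allowance; taken as it is, the barrier at M06-2X/def2-TZVP misses that at ωB97M-V/def2-TZVP by 0.5 kcal/mol; this step is one of the 50 steps counted.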